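How high is the barrier for this ring to turn? I begin with the drawing. Here it is: `N#[C:10][c:9]1c(nc([cH:3][c:6]1-[c:4]1[c:7]([Cl:8])ccc[cH:5]1)-c1ccccc1)N`. I read it atom by atom. The central ring is a pyridine. It carries an amino group, a cyano group at C9, a phenyl group, and at C6 an aryl ring joined through the single bond C6-C4. That aryl ring is a chlorophenyl group, with Cl8 on C7. C6-C4 is the part that moves. The motion is the passage of two joined aromatic rings through a common plane. I want one consistent source for every figure I use. The origin of both geometries and energies is the neural network potential OrbMol v2. Now I read the edges of both rings. Next to the axis, C7 bears a chlorine, C5 bears a hydrogen, C9 bears a cyano group and C3 bears a hydrogen.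

The drawing leaves several things open. How far does the aryl ring turn on the way up? Which atoms pass each other at the top? How tight do those contacts get? Does the bond C6-C4 stretch on the way? Does the angle at C6 open? And do the start and the end differ in energy?

I take the turn first. The twist about C6-C4 runs from about 60° in the first minimum to 1° at the saddle point and to about 60° in the second minimum. Then I follow the atoms as they meet. At the saddle point C9 faces C5 and C3 faces C7. At the saddle point the torsion C9-C6-C4-C7 comes to -179°. Next come the contacts, on each side in turn. At the transition state, where C9 meets C5, C10···H5 is down to 2.03 Å. At the transition state, where C3 meets C7, H3···Cl8 is down to 2.22 Å. Then I check the frame around the moving bond. C6-C4 is 1.48 Å in the first minimum, 1.51 Å in the transition state and 1.49 Å in the second minimum. The angle C3-C6-C4 moves from 121° in the first minimum to 122° in the transition state and to 121° in the second minimum. Those are the shapes. Behind every figure stands a reference method. The potential was trained to match ωB97M-V with def2-TZVPD. Now I turn to the energies. Numbers mean gas-phase electronic energy, counted from the first minimum. The motion needs a climb of 12.8 kcal/mol to the saddle point. The barrier is that of a single starting conformer. I still owe the comparison of the ends. End minus start is 0.3 kcal/mol, too little to call one the lower. One boundary remains for my answer. Only this passage was computed, not the one that brings C9 past C7.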